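The groups on the reacting atoms can be read straight off the drawn reaction, `CS/[CH:7]=[CH:5]/[CH:9]=[CH2:2].CCC[CH:3]=[O:8]>>CCC[C@H:3]1[C@H:7](SC)[CH:5]=[CH:9][CH2:2][O:8]1`. A methylthio group stands on C7, at one end of the diene, and C2 at the other end is a methylene end. C5 and C9 lie between them and carry only hydrogen. In the aldehyde, C3 bears a propyl group and a hydrogen and is doubly bonded to O8.

As drawn, from left to right, this step is a hetero-Diels-Alder reaction of a diene with a heterodienophile.

What changes between the two sides? Two bonds form: C7-C3 and C2-O8. The drawn product holds them in a six-membered ring with O8 as its one oxygen. C3-O8 drops to a single bond. C7-C5 drops to a single bond, and C9-C2 drops to a single bond. C5-C9 rises to a double bond.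

Where does the calculation stand on this path? The saddle point and the minima on both sides were optimised at B3LYP-D3(BJ)/def2-SVP in the gas phase. The transition state found there is exo, and its reacting atoms form a ring of six atoms. Every other level below is a single point on those geometries.

What does each of these levels do to the barrier on the same structures? How high does the barrier then stand at each one, and what reaction energy belongs to each? From here on, energies are given in electronic energy at B3LYP-D3(BJ)/def2-SVP in the gas phase and a barrier is counted from the separated molecules, unless something else is named.

The first level shares its basis set with the geometry's own level. Set against B3LYP-D3(BJ)/def2-SVP, B3LYP/def2-SVP//B3LYP-D3(BJ)/def2-SVP raises the barrier, counted from the separated molecules, by 10.1 kcal/mol; both barriers are in electronic energy in the gas phase.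

The next level keeps the functional of the geometry's own level and has another basis set. Set against B3LYP-D3(BJ)/def2-SVP, B3LYP-D3(BJ)/6-31G(d)//B3LYP-D3(BJ)/def2-SVP moves the barrier, counted from the separated molecules, by 0.7 kcal/mol: the two values count as about the same; both barriers are in electronic energy in the gas phase.

A new functional then comes in on that same basis set. Set against B3LYP-D3(BJ)/def2-SVP, M06-2X/6-31G(d)//B3LYP-D3(BJ)/def2-SVP raises the barrier, counted from the separated molecules, by 1.7 kcal/mol; both barriers are in electronic energy in the gas phase.

The last two levels share a basis set of their own, and each has a functional of its own. Set against B3LYP-D3(BJ)/def2-SVP, ωB97M-V/def2-TZVP//B3LYP-D3(BJ)/def2-SVP raises the barrier, counted from the separated molecules, by 5.9 kcal/mol; both barriers are in electronic energy in the gas phase. One more level remains. Set against B3LYP-D3(BJ)/def2-SVP, ωB97X-D/def2-TZVP//B3LYP-D3(BJ)/def2-SVP raises the barrier, counted from the separated molecules, by 8.0 kcal/mol; both barriers are in electronic energy in the gas phase.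

How high is the barrier, then, at each level? Level after level on the same structures (the saddle point and the minima on both sides, from B3LYP-D3(BJ)/def2-SVP), the barrier in electronic energy above the separated molecules in the gas phase reads 23.1 kcal/mol at B3LYP-D3(BJ)/def2-SVP, 33.2 kcal/mol at B3LYP/def2-SVP, 22.4 kcal/mol at B3LYP-D3(BJ)/6-31G(d), 24.8 kcal/mol at M06-2X/6-31G(d), 29.0 kcal/mol at ωB97M-V/def2-TZVP and 31.1 kcal/mol at ωB97X-D/def2-TZVP.

Now the reaction energies. The calculation opens the series with a -24.5 kcal/mol reaction energy between the separate, relaxed molecules of the two sides, in electronic energy at B3LYP-D3(BJ)/def2-SVP in the gas phase. Next stands a -13.9 kcal/mol reaction energy between the separate, relaxed molecules of the two sides, in electronic energy at B3LYP/def2-SVP//B3LYP-D3(BJ)/def2-SVP in the gas phase. The change of basis set brings a -24.8 kcal/mol reaction energy between the separate, relaxed molecules of the two sides, in electronic energy at B3LYP-D3(BJ)/6-31G(d)//B3LYP-D3(BJ)/def2-SVP in the gas phase. The change of functional on that basis set brings a -31.7 kcal/mol reaction energy between the separate, relaxed molecules of the two sides, in electronic energy at M06-2X/6-31G(d)//B3LYP-D3(BJ)/def2-SVP in the gas phase. The last pair closes the series with a -24.9 kcal/mol reaction energy between the separate, relaxed molecules of the two sides, in electronic energy at ωB97M-V/def2-TZVP//B3LYP-D3(BJ)/def2-SVP in the gas phase and a -22.7 kcal/mol reaction energy between the separate, relaxed molecules of the two sides, in electronic energy at ωB97X-D/def2-TZVP//B3LYP-D3(BJ)/def2-SVP in the gas phase.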